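In `C[c:8]1nc[cH:1][n:5][n:9]1.CS[C:2]#[CH:7]>>CS[c:2]1[cH:1]cn[c:8](C)[cH:7]1.[N:5]#[N:9]`, a methyl group sits on C8 of the six-membered ring on the left, and C8 is bonded to N9 and to a second ring nitrogen that carries no label. C1 carries a hydrogen and is bonded to N5, and N5 is bonded to N9. In the partner, a methylthio group sits on the alkyne carbon C2, joined through its sulfur, and the other alkyne carbon, C7, carries a hydrogen. As drawn, from left to right, this step is a Diels-Alder reaction of a triazine or pyridazine with an alkyne in which dinitrogen leaves in the same kinetic step. From the saddle point the path followed at this level leads down to the aromatic ring and dinitrogen and passes the bicyclic adduct's geometry without stopping at a minimum. The left-hand molecule is a methyl triazine, with three nitrogens and three carbons in its ring. The partner is a terminal alkyne. The product side has two molecules: a pyridine, with one nitrogen and five carbons in its ring, and dinitrogen, in which N5 and N9 are joined by a triple bond. Two bonds form, C8-C7 and C1-C2. Two bonds break, C8-N9 and N5-C1. The triple bond between C7 and C2 in the alkyne is a bond of the pyridine ring on the product side. In that ring, C7 stands between C8, with its methyl group, and C2, with its methylthio group. The energies are electronic, in the gas phase; one set of geometries, optimised at B3LYP-D3(BJ)/def2-SVP, serves both levels; by reaction energy is meant the difference between the separate, relaxed molecules of the two sides. For this step the calculation gives a reaction energy of -95.9 kcal/mol at B3LYP/def2-SVP and of -99.5 kcal/mol at B3LYP-D3(BJ)/def2-SVP, a shift of -3.6 kcal/mol. In this class, with 156 steps counted, the same change of level shifts the reaction energy by -3.9 kcal/mol in the median, by -5.6 kcal/mol to -2.8 kcal/mol in eight of ten; this step is among those counted and lies inside that span. Given a further step of the class, the class's rule gives that step's reaction energy at B3LYP-D3(BJ)/def2-SVP as the one at B3LYP/def2-SVP less 3.9 kcal/mol, give or take 1.7 kcal/mol, that span's farthest reach from its median; it is the shift's spread that the margin measures: how near either level comes to the true value is another matter. On this step: -95.9 kcal/mol less 3.9 kcal/mol gives -99.8 kcal/mol, where B3LYP-D3(BJ)/def2-SVP gives -99.5 kcal/mol, a gap of 0.3 kcal/mol, inside the margin.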